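Two bonds have to be made in `C/[N:7]=[N+:1](\C)[N-:2]C1CC1.C1C[CH:6]=[CH:5]O1>>C[N:7]1[N:1](C)[N:2](C2CC2)[C@@H:5]2OCC[C@H:6]12`: N7-C6 and N2-C5. No bond has to be broken outright. The step drawn here, read from left to right, is a 1,3-dipolar cycloaddition of an azimine to an alkene.

On the left, a chain of three nitrogens runs N7, N1, N2. N7 carries a methyl group and is drawn double-bonded to N1. N1 is the middle atom; it carries the second methyl group and the formal plus charge. N2 carries the formal minus charge and a cyclopropyl ring. The alkene partner is a five-membered ring with one oxygen, and its double bond runs between C6 and C5. C5 is the carbon bonded to the ring oxygen; C6 is bonded to a ring methylene group. So N2, the end with the cyclopropyl ring, goes onto the carbon next to oxygen, and N7 goes onto the other alkene carbon. In the drawn product a new five-membered ring of N7, N1, N2, C5 and C6 shares the C6-C5 edge with the oxygen ring.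

Progress along the path is read from the bonds themselves; by bond order is meant the Wiberg bond order in the IAO basis, by charge the IAO charge. C6-C5 drops to a single bond, and N7-N1 drops to a single bond as well. The transition state in the calculation is the endo one, and its reacting atoms form a ring of five atoms. Three things are open for anyone planning this step: where the transition state lies, how high it stands, and how the two new bonds share the work.

For the energies, the level is B3LYP-D3(BJ)/def2-SVP in the gas phase and the energies are given in electronic energy, unless something else is named; a barrier is counted from the complex of the two partners. The atoms to watch are N7 and C6 on one side and N2 and C5 on the other. 2% into the stretch of the path in which the bonds change, the electronic energy at B3LYP-D3(BJ)/def2-SVP in the gas phase stands at 10.7 kcal/mol above the complex of the two partners; N7-C6 is 2.64 Å long (bond order 0.06), N2-C5 is 2.61 Å long (0.06).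

Where does the transition state lie? The transition state lies at 47% of the stretch of the path in which the bonds change. Judged by how far the bond changes have come, the transition state is early.

How high does it stand? The climb comes out as a 23.2 kcal/mol barrier in electronic energy above the complex of the two partners at B3LYP-D3(BJ)/def2-SVP in the gas phase. Beside it stands a 26.7 kcal/mol barrier in electronic energy above the complex of the two partners at ωB97M-V/def2-TZVP//B3LYP-D3(BJ)/def2-SVP in the gas phase.

Do N7-C6 and N2-C5 change together or one after the other? Along the path N7-C6 and N2-C5 change together. The path runs in one stage. Which of the two new bonds has come further at the transition state? N7-C6 and N2-C5 are about equally far along at the transition state.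

Now N7, C6, N2 and C5 once more, on the far side of the transition state. 98% into the stretch of the path in which the bonds change, the electronic energy at B3LYP-D3(BJ)/def2-SVP in the gas phase stands at 12.8 kcal/mol below the complex of the two partners; N7-C6 is 1.56 Å long (bond order 0.94), N2-C5 is 1.57 Å long (0.91). The point at 98% of that stretch is not the path's end: its energy stands 10.8 kcal/mol above the minimum at the product end of the path. The calculation gives a -23.6 kcal/mol reaction energy in electronic energy between the minima at the two ends of the path at B3LYP-D3(BJ)/def2-SVP in the gas phase.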